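Question: how does the rearrangement `Cc1ccc([C:6]([CH2:8][O:4][CH:9]=[CH2:5])=[CH2:1])cc1>>Cc1ccc([C:6](=[CH2:8])[CH2:1][CH2:5][CH:9]=[O:4])cc1` run along its chair path, where does its transition state lie, and what does the climb cost?

Start from the structures as drawn. The reactant `[CH2:5]=[CH:9][O:4][CH2:8][C:6](=[CH2:1])c1ccc(C)cc1` holds an ether oxygen, O4, between two unsaturated arms. On one side O4 is bonded to C9, which is doubly bonded to the terminal methylene C5. On the other side O4 is bonded to the methylene C8, which is attached to C6, and C6 is doubly bonded to the terminal methylene C1. C6 also carries the para-methylphenyl ring, which takes no part in the bond changes. In the product `[CH2:8]=[C:6]([CH2:1][CH2:5][CH:9]=[O:4])c1ccc(C)cc1` the same ring still sits on C6, and an aldehyde group ends the chain.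

Comparing the two drawings gives the bond changes. C5-C1 forms. O4-C8 breaks. C9-O4 rises to a double bond, and so does C8-C6. C5-C9 drops to a single bond, and so does C6-C1. The six reacting atoms C1, C6, C8, O4, C9 and C5 form a ring at the transition state, and its shape is a chair.

What would one expect from the structures alone? The forecaster reasoned that a pericyclic shift of this kind should pass in a single stage, with no intermediate on the way. It argued that the gain of a strong carbonyl bond should make the step release energy, so the transition state was expected to be early. The forecaster thought that the oxygen lone pair and the aryl group on C6 would support positive character on the allylic arm (probably a mistake, since O4 is leaving that arm and C6 is its middle carbon, which bears little of such a charge), so that O4-C8 would change before C5-C1. The forecaster judged that the aryl group should reduce the barrier somewhat against the unsubstituted parent, and it guessed a value on that reasoning.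

Two conventions come before any number. For the energies, barriers are counted from the minimum at the reactant end of the path; unless something else is named they are given in electronic energy, in the gas phase, at B3LYP-D3(BJ)/def2-SVP. For the bonds, by bond order is meant the Wiberg bond order in the IAO basis.

Now follow the path from the reactant end, watching the two ends C5 and C1 and the ether link at C8. At the start of the bond changes, 2% into the stretch of the path in which the bonds change, the electronic energy at B3LYP-D3(BJ)/def2-SVP in the gas phase stands at 11.4 kcal/mol above the minimum at the reactant end of the path; C5-C1 is 2.68 Å long (bond order 0.05), O4-C8 is 1.47 Å long (0.88).

Where on this stretch is the top? In the calculation, the transition state lies at 40% of the stretch of the path in which the bonds change. At that place, O4-C8 is further along than C5-C1 at the transition state. The two midpoints can be set side by side: O4-C8 is half changed at 39% of the stretch of the path in which the bonds change, and C5-C1 is half changed at 53% of that stretch. On the sequence, the blind forecast that O4-C8 would change before C5-C1 along the path has the numbers leaning its way: they put O4-C8 ahead, though not by enough on every measure for a firm call. As to the position of the top, the forecast that the transition state would be early does not hold: judged by how far the bond changes have come, the transition state is central.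

The height of the top is the next thing to ask about. The path has a barrier in electronic energy above the minimum at the reactant end of the path at B3LYP-D3(BJ)/def2-SVP in the gas phase that comes to 25.2 kcal/mol. A single-point energy on the same geometries yields a barrier in electronic energy above the minimum at the reactant end of the path at ωB97M-V/def2-TZVP//B3LYP-D3(BJ)/def2-SVP in the gas phase that comes to 29.5 kcal/mol. The blind forecast of 27.0 kcal/mol for the barrier in electronic energy above the minimum at the reactant end of the path at B3LYP-D3(BJ)/def2-SVP in the gas phase lies 1.8 kcal/mol over the calculated value and counts as a hit.

Beyond the top, look at the same two contacts at the product end, where the chain now carries the aldehyde. There, 100% into the stretch of the path in which the bonds change, the electronic energy at B3LYP-D3(BJ)/def2-SVP in the gas phase stands at 6.4 kcal/mol below the minimum at the reactant end of the path; C5-C1 is 1.61 Å long (bond order 0.93), O4-C8 is 2.43 Å long (0.04).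

What remains is the form of the path as a whole: the blind forecast that the path would run in one stage holds: along the path the bonds change in one stage.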